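Which bonds have to be made and which have to be given up, named by their atom labels, in `O=[C:6]=[C:7](F)F.C[Si](C)(C)[C:9]#[CH:4]>>C[Si](C)(C)[C:9]1=[CH:4][C:6](=O)[C:7]1(F)F`? The step drawn here, read from left to right, is a [2+2] cycloaddition of a ketene with an alkyne to a cyclobutenone.

Two bonds have to be made, C7-C9 and C6-C4, and the answer starts from the molecules that supply their atoms. The left side holds two molecules. The ketene `O=[C:6]=[C:7](F)F` supplies C6 and C7, which are joined by a double bond; its oxygen stands on C6, and its two fluorine atoms stand on C7. The alkyne `[CH:4]#[C:9][Si](C)(C)C` supplies C4 and C9, which are joined by a triple bond; C4 is the terminal carbon and bears the hydrogen, and C9 bears the trimethylsilyl group. The right side holds one molecule, the cyclobutenone `C[Si](C)(C)[C:9]1=[CH:4][C:6](=O)[C:7]1(F)F`, whose ring has four carbon atoms. In the product, C7-C9 is a new single bond that links the ketene carbon bearing fluorine to the alkyne carbon bearing silicon. C6-C4 is a new single bond that links the ketene carbon bearing oxygen to the alkyne carbon bearing hydrogen. Each atom pair bonded on the left is still bonded on the right, and what is given up is bond multiplicity. C7-C6 drops to a single bond. C4-C9 goes from a triple bond to the double bond of the ring.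

A single level serves throughout, B3LYP-D3(BJ)/def2-SVP in the gas phase, for geometries and harmonic frequencies too; throughout this class two molecules become one; each reaction energy is the difference between the separate, relaxed molecules of the two sides: what the product side has, less what the reactant side has. In electronic energy the reaction energy is -68.7 kcal/mol, with zero-point energy -64.8 kcal/mol: this step's correction comes to +3.9 kcal/mol. The correction is a change in zero-point energy, the energy that every vibration keeps even at absolute zero: two molecules end as one, so free motion has turned into further vibrations, and the product side holds more zero-point energy. Leaving the class aside and counting all 22,029 computed steps in which two molecules become one, none larger than 28 non-hydrogen atoms, the middle one of the corrections is +4.5 kcal/mol; four in five stay between +3.4 kcal/mol and +5.6 kcal/mol; for a step whose class is not counted, that gives: electronic reaction energy plus 4.5 kcal/mol, margin 1.1 kcal/mol. That count is mostly of cycloadditions, though, and a whole class of any kind can lie outside its margin. Set apart as this class, 76 counted steps show a median correction of +4.0 kcal/mol, with +3.5 kcal/mol to +5.2 kcal/mol for four in five; this step's own correction lies inside that range. For a further step of the class: add 4.0 kcal/mol to its electronic reaction energy to obtain the one with zero-point energy; margin 1.2 kcal/mol, as far as that range reaches from the median; such a margin covers the correction alone and says nothing of how accurate either reaction energy is. For this step the count of molecules alone leads to -64.2 kcal/mol, the calculation to -64.8 kcal/mol: a gap of 0.6 kcal/mol, inside the count's margin of 1.1 kcal/mol. With the class known, -68.7 kcal/mol plus 4.0 kcal/mol comes to -64.7 kcal/mol, which leaves 0.1 kcal/mol to the computed -64.8 kcal/mol, inside the class's margin of 1.2 kcal/mol; the nearer estimate is the class's.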